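I start with what is drawn. The reactant is `CCN(O)C(N)=O`, and with labels it is `NC(=O)[N:1](O)[CH2:3][CH3:6]`. N1 carries three things: a hydroxyl group, the carbonyl carbon of a urea-type amide, and C3. C3 is the methylene carbon of an ethyl group. It holds H3, one further hydrogen, and the methyl carbon C6. That is the whole neighbourhood of the reacting atoms.

Now the products. One is `C`, methane, drawn with labels as `[CH4:6]`. The other is `[H]/[C-:3]=[N+:1](\O)C(N)=O`. In it C3 keeps a single hydrogen and bears a formal negative charge, and N1 bears a formal positive charge. The hydroxyl group and the amide carbonyl still sit on N1.

I list the changes. C3-C6 breaks. C3-H3 breaks. C6-H3 forms. So the methyl group leaves C3 and takes H3 along from the same carbon. C3-N1 is drawn single in the reactant and double in the product, so it rises to a double bond. The three atoms C3, C6 and H3 make up a ring of three atoms at the transition state.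

My questions are these. Where do C3, C6 and H3 stand at the start of the stretch in which the bonds change? How high is the top of the path? Where on that stretch does the top lie? Where do the three atoms stand beyond the top?

I need conventions. For energies, the level is B3LYP-D3(BJ)/def2-SVP in the gas phase and the energies are given in electronic energy, unless something else is named; a barrier is counted from the minimum at the reactant end of the path. For the bonds, bond orders are Wiberg bond orders in the IAO basis.

I go to the reactant end of the stretch. There I look at the distance from the methyl carbon to H3, and at the two bonds that C3 is about to give up. The calculation gives this much: 1% into the stretch of the path in which the bonds change, the electronic energy at B3LYP-D3(BJ)/def2-SVP in the gas phase stands at 44.0 kcal/mol above the minimum at the reactant end of the path; C6-H3 is 2.06 Å long (bond order 0.01), C3-H3 is 1.09 Å long (0.94), C3-C6 is 2.01 Å long (0.88).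

Next I want the number of stages. By the calculation, the path has a single stage. One top is therefore what I look for.

How high is it? For the path itself the calculation gives a barrier of 74.0 kcal/mol in electronic energy above the minimum at the reactant end of the path at B3LYP-D3(BJ)/def2-SVP in the gas phase. On the same geometries the calculation gives a barrier of 78.1 kcal/mol in electronic energy above the minimum at the reactant end of the path at ωB97M-V/def2-TZVP//B3LYP-D3(BJ)/def2-SVP in the gas phase.

Where does this top sit? According to the calculation, the transition state comes at 32% of the stretch of the path in which the bonds change. In terms of the bonds, judged by how far the bond changes have come, the transition state is early.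

I want one marker for each of the three bonds. For the carbon-carbon bond the calculation finds that C3-C6 is half changed at 34% of the stretch of the path in which the bonds change. For the two bonds to H3 it finds that C3-H3 is half changed at 38% of that stretch, and that C6-H3 is half changed at 39% of that stretch.

One place is left to visit, on the product side of the top. What I look at there is H3 between its two carbons, and the gap from C3 to the departing methyl carbon. The calculation places the atoms as follows: 48% into the stretch of the path in which the bonds change, the electronic energy at B3LYP-D3(BJ)/def2-SVP in the gas phase stands at 67.9 kcal/mol above the minimum at the reactant end of the path; C6-H3 is 1.16 Å long (bond order 0.66), C3-H3 is 1.41 Å long (0.29), C3-C6 is 2.25 Å long (0.27).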